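In `O=[C:5]=[C:6](F)F.CC[C:2]#[C:7]OC(F)(F)F>>CC[C:2]1=[C:7](OC(F)(F)F)[C:5](=O)[C:6]1(F)F` the bonds to be made are C6-C2 and C5-C7. No bond is drawn as breaking outright, yet C6-C5 drops to a single bond, and C7-C2, drawn triple in `CC[C:2]#[C:7]OC(F)(F)F`, is drawn double in `CC[C:2]1=[C:7](OC(F)(F)F)[C:5](=O)[C:6]1(F)F`. C5 is the carbonyl carbon of `O=[C:5]=[C:6](F)F` and keeps its oxygen, C6 carries the two fluorine atoms, C2 carries the ethyl group and C7 the trifluoromethoxy group. In the drawn product C2, C7, C5 and C6 make a ring of four atoms, with a double bond between C2 and C7 and a carbonyl group at C5. The step drawn here, read from left to right, is a [2+2] cycloaddition of a ketene with an alkyne to a cyclobutenone.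

The saddle point of this step and the minima on both sides were optimised at B3LYP-D3(BJ)/def2-SVP in the gas phase. The other two levels discussed here, B3LYP/6-31G(d) and M06-2X/def2-TZVP, are single points on those geometries. Several questions are open. How high does the saddle point stand above the separated molecules at each of these levels? How large is the energy difference between the two sides of the equation? And by how much, and in which direction, does each single-point barrier differ from the barrier at the geometry's own level?

Here the level is B3LYP-D3(BJ)/def2-SVP in the gas phase, energies are told in electronic energy and a barrier is measured from the separated molecules, save where something else is named. For the saddle point the calculation gives a barrier of 2.2 kcal/mol at B3LYP-D3(BJ)/def2-SVP in the gas phase, in electronic energy, above the separated molecules. One single point on those geometries yields a barrier of 6.2 kcal/mol at B3LYP/6-31G(d)//B3LYP-D3(BJ)/def2-SVP in the gas phase, in electronic energy, above the separated molecules. The other yields a barrier of 7.3 kcal/mol at M06-2X/def2-TZVP//B3LYP-D3(BJ)/def2-SVP in the gas phase, in electronic energy, above the separated molecules.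

Now the two sides of the drawn equation, the separate molecules on the left and the cyclobutenone on the right. What energy lies between them? The calculation finds for the step a reaction energy of -85.7 kcal/mol at B3LYP-D3(BJ)/def2-SVP in the gas phase, in electronic energy, between the separate, relaxed molecules of the two sides. The first of the single points yields a reaction energy of -82.5 kcal/mol at B3LYP/6-31G(d)//B3LYP-D3(BJ)/def2-SVP in the gas phase, in electronic energy, between the separate, relaxed molecules of the two sides. The second yields a reaction energy of -81.0 kcal/mol at M06-2X/def2-TZVP//B3LYP-D3(BJ)/def2-SVP in the gas phase, in electronic energy, between the separate, relaxed molecules of the two sides.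

Only now do the shifts come in, counted against the barrier at the geometry's own level and taken in the order used for the barriers. What is said here concerns this one saddle point and these levels. Going from B3LYP-D3(BJ)/def2-SVP to B3LYP/6-31G(d)//B3LYP-D3(BJ)/def2-SVP, in electronic energy in the gas phase, raises the barrier, counted from the separated molecules, by 4.0 kcal/mol. For the second single point, going from B3LYP-D3(BJ)/def2-SVP to M06-2X/def2-TZVP//B3LYP-D3(BJ)/def2-SVP, in electronic energy in the gas phase, raises the barrier, counted from the separated molecules, by 5.1 kcal/mol.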